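I take the reaction as drawn: `O=C(N1CCN(/N=C/c2n3ccsc3n[c:5]2[Cl:9])C1=O)c1ccccc1.[c:8]1([O-:6])ccccc1>>[O:6]([c:8]1ccccc1)[c:5]1c(n2c(scc2)n1)/C=N/N1C(N(CC1)C(=O)c1ccccc1)=O.[Cl-:9]`.

The forecaster thought this chlorine-bearing ring would be no obvious electrophile.

The drawing shows an attack by an anionic nucleophile at an aromatic carbon that bears a halogen.

I read the drawing. C5 belongs to a five-membered ring of the fused bicycle and bears Cl9. O6 carries the negative charge and sits on C8. C5-O6 forms and C5-Cl9 breaks. In the product, O6 joins C5 to C8, and Cl9 stands alone as chloride.

Where could the incoming charge go? The forecaster reasoned that the ring nitrogen beside C5 could take up some of it. It argued that more should run out through the imine toward the acylated urea. The forecaster concluded that this would give the ring real activation. It judged phenoxide to be a soft, weak oxygen nucleophile. The forecaster assumed the two partners would sit tightly bound in the gas phase. It reasoned that disrupting the ring from that bound state would fix the barrier.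

Then the two changing bonds. The forecaster reasoned that chloride would leave readily. It expected any adduct to be shallow. It pictured the carbon-oxygen bond at the transition state as substantially formed but long. It pictured the carbon-chlorine bond as clearly stretched there.

Now I turn to the calculation.

The origin of energies and structures is a neural network potential, OrbMol v2. Barriers start from the two partners' complex, in gas-phase electronic energy.

How high is the climb? The step carries a 20.7 kcal/mol barrier. The blind forecast of 18.0 kcal/mol for the barrier lay 2.7 kcal/mol too low. Just one starting arrangement and conformer of the partners was followed.

Next I want the energy of the whole step. I note a -25.7 kcal/mol reaction energy from the first minimum to the last, the products staying together as one complex.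

Now I commit to the saddle point itself. How far has each bond changed there? The charges and the Wiberg bond orders were computed with GFN2-xTB. The forming bond shows a C5-O6 bond order of 0.42 at the saddle point. The bond to chlorine shows a C5-Cl9 bond order of 0.95. The bond from O6 into the phenyl ring shows a C8-O6 bond order of 1.21.

Distances come next. I begin with the new bond, and I take the product as my yardstick: a C5-O6 distance of 1.37 Å at the product end of the path. Against that I set a C5-O6 distance of 1.86 Å in the transition state. The guess of 1.80 Å for C5-O6 lay 0.06 Å too short.

One bond remains, the one that breaks. My reference is a C5-Cl9 distance of 1.72 Å at the path's start. Beside it I place a C5-Cl9 distance of 1.75 Å in the transition state. The guess of 2.05 Å for C5-Cl9 ended up 0.30 Å too long. The potential approximates ωB97M-V/def2-TZVPD. The energy of the saddle point was lowered by three tenths of a kcal/mol, a shift fitted to DFT on steps of this kind.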